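`COC[C:6]1=[CH:2][CH2:9][S:7](=O)(=O)[CH2:10][CH:1]=[C:4]1C`

How far apart do the two calculated barriers of this step lie, and what do I allow for on a next step of its kind?

Let us start with the drawing. Sulfur S7 carries two doubly bonded oxygens and is bonded to two methylene carbons, C9 and C10. C9 is attached to C2 and C10 to C1, and both C2 and C1 are ring alkene carbons bearing one hydrogen each. Beyond them, C6 carries a methoxymethyl group and C4 carries a methyl group. With its labels, the step is `COC[C:6]1=[CH:2][CH2:9][S:7](=O)(=O)[CH2:10][CH:1]=[C:4]1C>>COC/[C:6]([CH:2]=[CH2:9])=[C:4](\C)[CH:1]=[CH2:10].O=[S:7]=O`. The step drawn here, read from left to right, is a cheletropic loss of sulfur dioxide from a 2,7-dihydrothiepine 1,1-dioxide to a hexa-1,3,5-triene whose middle double bond is cis along the chain. In the triene that forms, the chain runs cis through the middle double bond, so the two other groups on that bond, one of them a methyl group, stand cis to each other; whether the bond is labelled E or Z depends only on the priority ranks of its groups.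

The reactant `COC[C:6]1=[CH:2][CH2:9][S:7](=O)(=O)[CH2:10][CH:1]=[C:4]1C` is a seven-membered ring. Its two double bonds, C2-C6 and C4-C1, are linked through the single bond C6-C4. In the step, C9-S7 and C10-S7 break, and S7 leaves with its two oxygens as sulfur dioxide, `O=S=O`. C9-C2, C6-C4 and C1-C10 each rise to a double bond, and C2-C6 and C4-C1 each drop to a single bond. In the triene `[CH2:10]=[CH:1]/[C:4](C)=[C:6](\[CH:2]=[CH2:9])COC`, C9 and C10 now bear no sulfur and stand as the two methylene ends of the chain.

The geometries come from B3LYP-D3(BJ)/def2-SVP; the barriers, electronic energies in the gas phase, count from the reactant at its lowest located minimum. This step's barrier reads 23.2 kcal/mol at B3LYP-D3(BJ)/def2-SVP and 40.5 kcal/mol at ωB97M-V/def2-TZVP, a move by +17.3 kcal/mol. In its class 137 steps are computed alike, median move +16.9 kcal/mol; eight of ten moves range from +16.2 kcal/mol to +17.3 kcal/mol: this step lies at the upper edge of that span. What carries over to a next step computed alike is the barrier at B3LYP-D3(BJ)/def2-SVP plus the class's median, with an allowance of 0.7 kcal/mol, as an estimate of the barrier at ωB97M-V/def2-TZVP: eight of ten or more of the steps counted came within the allowance. Left as it stands, this step's 23.2 kcal/mol at B3LYP-D3(BJ)/def2-SVP lies 17.3 kcal/mol from its barrier at ωB97M-V/def2-TZVP; with the median added the sum reads 40.1 kcal/mol and misses by 0.4 kcal/mol: within the allowance. The 137 steps counted include this step.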